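The question is which bonds are new and which change in `C[C:5](=[CH2:4])[N-:1][N+:8]#[C:9]c1ccc(Cl)cc1>>C[C:5]1=[N:1][N:8]=[C:9](c2ccc(Cl)cc2)[CH2:4]1`, and how this step stands within its class. C9, one reacting end, carries a para-chlorophenyl group; C4, the other reacting end, is a methylene end with two hydrogens, and its neighbour C5 carries a methyl group. The step drawn here, read from left to right, is a 1,5-electrocyclisation of an N-vinyl nitrile imine. The reactant `[CH2:4]=[C:5](C)[N-:1][N+:8]#[C:9]c1ccc(Cl)cc1` is an open chain of five atoms from C4 to C9: C4 is doubly bonded to C5, C5 singly bonded to N1, N1 singly bonded to N8, and N8 triply bonded to C9. It bears a formal negative charge on N1 and a formal positive charge on N8, and it is neutral overall. The product `C[C:5]1=[N:1][N:8]=[C:9](c2ccc(Cl)cc2)[CH2:4]1` is a neutral five-membered ring of three carbon atoms and two adjacent nitrogen atoms, and it bears no formal charges. The new bond is C9-C4, which joins the two ends of the chain. No pair of atoms bonded on the left stands apart on the right. C5-C4 drops to a single bond. N1-C5 rises to a double bond. C9-N8 drops to a double bond. The comparison is of electronic energies in the gas phase; both levels are run on one set of geometries, from B3LYP-D3(BJ)/def2-SVP; reaction energies are differences between the reactant and the product, each at its lowest located minimum. From B3LYP/def2-SVP to B3LYP-D3(BJ)/def2-SVP this step's reaction energy goes from -38.8 kcal/mol to -40.8 kcal/mol: the reaction energy shifts by -2.0 kcal/mol. Within the class, over 133 counted steps, shifts run from -2.1 kcal/mol to -0.7 kcal/mol in eight cases of ten, with a median of -1.5 kcal/mol; among those counted, this step lies inside that span. As to a further step of the class, take 1.5 kcal/mol off its reaction energy at B3LYP/def2-SVP to estimate the one at B3LYP-D3(BJ)/def2-SVP, allowing 0.8 kcal/mol, as far as that span reaches from the median; the margin is on the shift between the two levels alone, not on how accurate either level is. Worked on this step, -38.8 kcal/mol less 1.5 kcal/mol makes -40.3 kcal/mol; the calculation at B3LYP-D3(BJ)/def2-SVP has -40.8 kcal/mol, 0.5 kcal/mol away, inside the margin. B3LYP-D3(BJ)/def2-SVP puts this step's reaction energy too high: on the same geometries ωB97M-V/def2-TZVP gives -52.2 kcal/mol.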